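In `Clc1cc[c:9](=[O:5])[nH:2]n1.[OH2:6]>>Clc1cc[c:9]([OH:5])[n:2]n1.[OH2:6]` you have two bonds to make, H2-O6 and O5-H6, and two to break, H2-N2 and O6-H6. Read the left side slowly. The ring carries C9 with O5 on it, and N2, bonded to C9, holds H2. The water molecule brings O6 and H6. On the right, the former H2 sits on O6, the former H6 sits on O5, and N2 has no hydrogen left. C9-O5, drawn double on the left, drops to a single bond. What has the water molecule done, then? It has taken one hydrogen from the ring nitrogen and handed one of its own to the oxygen on the ring carbon. The step drawn here, read from left to right, is a tautomerisation by a 1,3-proton shift over one relay molecule.

Three questions are open for you now. How high is the saddle point of this step? From which starting point do you count it? And how far does that number move when you change the level of theory or the medium?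

Fix the convention before any number: unless something else is named, barriers are counted from the separated molecules and given in electronic energy, in a conductor-like polarizable continuum model of water, at ωB97M-V/def2-TZVP//B3LYP-D3(BJ)/ma-def2-SVP (with p functions on hydrogen); the geometries were optimised in that medium too. This step carries a 13.2 kcal/mol barrier at ωB97M-V/def2-TZVP//B3LYP-D3(BJ)/ma-def2-SVP (with p functions on hydrogen) in a conductor-like polarizable continuum model of water, in electronic energy, above the separated molecules.

Is that the one figure for this saddle point? Look at the zero. Your two partners, the ring compound and the water molecule, also form a complex, and that gives you a second place to start. The same saddle point carries an 18.3 kcal/mol barrier at ωB97M-V/def2-TZVP//B3LYP-D3(BJ)/ma-def2-SVP (with p functions on hydrogen) in a conductor-like polarizable continuum model of water, in electronic energy, above the complex of the two partners. How far apart do the two zeros lie? Counted from the complex of the two partners the barrier in electronic energy at B3LYP-D3(BJ)/ma-def2-SVP (with p functions on hydrogen) in a conductor-like polarizable continuum model of water is 5.2 kcal/mol higher than counted from the separated molecules. One caution: in a basis of this size each partner borrows the other's basis functions once the two are close, which lowers the complex and the transition state by a few kcal/mol against the separated molecules (basis-set superposition).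

Now turn to the level of theory. What does each method give you for one fixed set of structures? Keeping the structures of the saddle point and of the minima on both sides as B3LYP-D3(BJ)/ma-def2-SVP (with p functions on hydrogen) gave them, the barrier in electronic energy above the separated molecules in a conductor-like polarizable continuum model of water is 11.9 kcal/mol at B3LYP-D3(BJ)/ma-def2-SVP (with p functions on hydrogen), 12.4 kcal/mol at B3LYP-D3(BJ)/def2-TZVP, 11.5 kcal/mol at M06-2X/def2-TZVP and 13.2 kcal/mol at ωB97M-V/def2-TZVP.

Last comes the medium. What does each continuum do to the count? The barrier, counted from the separated molecules, rises by 5.9 kcal/mol on the way from the gas phase into a conductor-like polarizable continuum model of dichloromethane, at B3LYP-D3(BJ)/ma-def2-SVP (with p functions on hydrogen), both on the geometries optimised in a conductor-like polarizable continuum model of water, in electronic energy. Beside that, the barrier, counted from the separated molecules, rises by 6.5 kcal/mol on the way from the gas phase into a conductor-like polarizable continuum model of acetonitrile, at B3LYP-D3(BJ)/ma-def2-SVP (with p functions on hydrogen), both on the geometries optimised in a conductor-like polarizable continuum model of water, in electronic energy. And the barrier, counted from the separated molecules, rises by 6.7 kcal/mol on the way from the gas phase into a conductor-like polarizable continuum model of water, at B3LYP-D3(BJ)/ma-def2-SVP (with p functions on hydrogen), both on the geometries optimised in a conductor-like polarizable continuum model of water, in electronic energy.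

What lies at the end of the path? The calculation finds a 7.0 kcal/mol reaction energy at B3LYP-D3(BJ)/ma-def2-SVP (with p functions on hydrogen) in a conductor-like polarizable continuum model of water, in electronic energy, between the minima at the two ends of the path. The step has a 5.2 kcal/mol reaction energy at ωB97M-V/def2-TZVP//B3LYP-D3(BJ)/ma-def2-SVP (with p functions on hydrogen) in a conductor-like polarizable continuum model of water, in electronic energy, between the minima at the two ends of the path.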